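The forecaster could see the two drawn structures, the list of bonds that change, the level of theory and the medium; it could see no energy, no length and no bond order from the calculation. As for the names used below, partner A is `C=C[N:7]=[N+:1]=[N-:3]`, which bears N1, N3 and N7, and partner B is `[CH2:6]=[C:2](C)CC`, which bears C2 and C6. In partner A the three nitrogen atoms stand in a row, N7 to N1 to N3, and N7 carries a vinyl group. In partner B the double bond joins C6, a methylene end, to C2, which carries a methyl and an ethyl group. In the product `C=C[N:7]1[CH2:6][C@@:2](C)(CC)[N:3]=[N:1]1` these atoms are joined in a ring: N7-C6 forms and N3-C2 forms. The whole step reads `C=C[N:7]=[N+:1]=[N-:3].CC[C:2](C)=[CH2:6]>>C=C[N:7]1[N:1]=[N:3][C@:2](C)(CC)[CH2:6]1`.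

From these structures the forecaster reasoned toward the two lengths at the saddle point. It reasoned that N7 would reach the open methylene carbon C6 with ease. The terminal nitrogen N3 was expected to have the harder approach, since C2 bears two alkyl groups. The forecaster thought that C2 would also take on some positive character, and that this polarisation would keep N3-C2 stretched. One would therefore expect a tighter N7-C6 contact and a distinctly longer N3-C2 contact at the transition state. For the barrier, the forecaster argued that partner A would have to bend and give up its linear conjugation. It reasoned further that bringing two molecules into one would cost free energy. The alkyl groups on C2 were expected to help the orbital interaction with partner A somewhat, but the forecaster judged that their presence at the reacting carbon would cancel this help. The forecaster pictured both new bonds as roughly midway at the saddle point, and it concluded that the transition state would be central.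

The calculation starts with the geometry, where the reacting atoms form a ring of five atoms at the saddle point. The optimised structure has N7-C6 at 2.17 Å at the transition state. For this contact, the forecast of 2.15 Å for N7-C6 came out 0.02 Å too short, which counts as a hit. The other new bond appears as N3-C2 at 2.15 Å. The forecast of 2.40 Å for N3-C2 came out 0.25 Å too long. For orientation, the relaxed ring ends with N7-C6 at 1.46 Å at the product end of the path and N3-C2 at 1.50 Å.

The height of the step comes next, and a convention is needed: barriers are counted from the separated molecules; unless something else is named they are given in free energy (low modes after Grimme, 1 atm), in the gas phase, at ωB97M-V/def2-TZVP//B3LYP-D3(BJ)/def2-SVP. Computed on one and the same geometry, the barrier in free energy (low modes after Grimme, 1 atm) above the separated molecules in the gas phase, always with the saddle point and the minima on both sides as optimised at B3LYP-D3(BJ)/def2-SVP, comes to 28.8 kcal/mol at B3LYP-D3(BJ)/def2-SVP, 33.9 kcal/mol at B3LYP/6-31G(d), 33.0 kcal/mol at M06-2X/6-31G(d), 32.3 kcal/mol at PBE0-D3(BJ)/def2-TZVP and 35.7 kcal/mol at ωB97M-V/def2-TZVP. Against the value at the reference level, the blind forecast of 33.0 kcal/mol for the barrier in free energy (low modes after Grimme, 1 atm) above the separated molecules at ωB97M-V/def2-TZVP//B3LYP-D3(BJ)/def2-SVP in the gas phase came out 2.7 kcal/mol too low.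

What remains is the place of the saddle point along the way from reactants to product. On the quantities used, bond orders are Wiberg bond orders in the IAO basis and charges are IAO charges, at B3LYP-D3(BJ)/def2-SVP. Among the new bonds, N7-C6 has covered 32% of the way to its product bond order at the transition state, and N3-C2 has covered 35% of the way to its product bond order. In the calculation, the two forming bonds have made 34% of their change in bond order on average. On the look of the transition state, the blind forecast that the transition state would be central does not hold: the saddle point is early.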